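`CS[C:5]1=[CH:10][C@@H:4]2[C:1](c3ccccc3)=[CH:7][C@H:3]1[C:11](=O)[O:8]2`

How far along its path does the saddle point of this step lie, and does the step go with the others of its class?

Let us start with what the drawing offers: the groups on and beside the reacting atoms. Four atoms react: C3, C4, C11 and O8. C3 and C4 each carry one hydrogen. C3 has C5 as a neighbour, and C5 bears a methylthio group; its other carbon neighbour in the ring, C7, bears a hydrogen. C4 has C1 as a neighbour, and C1 bears a phenyl group; its other carbon neighbour in the ring, C10, bears a hydrogen. C11 is a carbonyl carbon, bonded to C3 on one side and to O8 on the other, and O8 is bonded to C4. Here is the reaction as drawn, with these labels on it: `CS[C:5]1=[CH:10][C@@H:4]2[C:1](c3ccccc3)=[CH:7][C@H:3]1[C:11](=O)[O:8]2>>O=[C:11]=[O:8].CS[c:5]1[cH:3][cH:7][c:1](-c2ccccc2)[cH:4][cH:10]1`.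

The reactant `CS[C:5]1=[CH:10][C@H:4]2[O:8][C:11](=O)[C@@H:3]1[CH:7]=[C:1]2c1ccccc1` is bicyclic. C3 and C4 are its bridgeheads, and three bridges of two atoms each join them: C5 and C10, C7 and C1, and C11 and O8. C5-C10 and C7-C1 are drawn as double bonds, and the third bridge is a cyclic ester link. On the right stand `O=C=O` and `CS[c:5]1[cH:3][cH:7][c:1](-c2ccccc2)[cH:4][cH:10]1`, the latter a benzene ring with the methylthio group on C5 and the phenyl group on C1, para to each other.

The step drawn here, read from left to right, is a retro-Diels-Alder loss of carbon dioxide from the bicyclic adduct of a 2-pyrone and an alkyne.

Now for what the step does. Two bonds break, C3-C11 and C4-O8. The unit of C11, O8 and the carbonyl oxygen departs as one molecule, and O8-C11 rises to a double bond. The atoms C3, C5, C10, C4, C1 and C7 already form a six-membered ring in the reactant, and this ring becomes the benzene ring of the product. Around it, C3-C5, C3-C7, C1-C4 and C4-C10 are single in the reactant and gain double-bond character, while C5-C10 and C7-C1, double in the reactant, end as bonds of the benzene ring. As drawn, no new bond forms anywhere in the step. The hydrogens on C3 and C4, the methylthio group on C5 and the phenyl group on C1 stay in place from reactant to product.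

Counted from the minimum at the reactant end of the path, the energies are electronic, at B3LYP-D3(BJ)/def2-SVP in the gas phase; how far a bond has come is measured by the share made of its change in Wiberg bond order from end to end of the path. The barrier comes to 12.4 kcal/mol, the reaction energy to -52.1 kcal/mol. The saddle point in numbers: C3-C11 1.69 Å (bond order 0.72) and C4-O8 1.94 Å (bond order 0.45). On the mean the two breaking bonds have come 35% of their way at the saddle point; the 372 steps of its class computed alike show a median of 39%, eight of ten between 36% and 41%: this step lies at the lower edge of that span, within a point of its end. Of these steps the half with a reaction energy of -53.4 kcal/mol or under has its saddle points at a median of 39%, the other half at 39%: within a point of each other: in this class the two halves do not part; this step is of the less downhill half. Its class beside two others computed alike, in the order of their median reaction energies; each gives that median and the median of how far the bonds have come at the saddle points: this step's own class, 372 steps: -53.4 kcal/mol, 39%; 66 steps of the kind a 1,3-dipolar cycloaddition of a nitrile sulfide to a carbonyl group: -23.5 kcal/mol, 32%; 509 steps of the kind a Cope rearrangement: -2.0 kcal/mol, 49%. In 0 of every 100 steps of this step's class the bond that stands in C3-C11's place is further along at the saddle point than the one in C4-O8's, in 83 the other way round; in 17 the two are level or no call can be made; in this step C4-O8 is the further along. In this step's class the bonds have come within 3 points of the class's median in eight of ten or more of the steps: so much to allow for on a next step of the class. At the more reliable ωB97M-V/def2-TZVP the median reaction energy for the 1,3-dipolar cycloaddition of a nitrile sulfide to a carbonyl group would be about -36 kcal/mol in place of -23.5 kcal/mol.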